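The ethyl member: `CC/[CH:7]=[CH:2]\[O:9][CH2:3][CH:6]=[CH2:4]>>CC[C@@H:7]([CH2:4][CH:6]=[CH2:3])[CH:2]=[O:9]`. The trifluoromethyl member: `FC(F)(F)/[CH:7]=[CH:2]\[O:9][CH2:3][CH:6]=[CH2:4]>>FC(F)(F)[C@@H:7]([CH2:4][CH:6]=[CH2:3])[CH:2]=[O:9]`.

Taken from left to right as drawn, the one reaction is a Claisen-type [3,3]-sigmatropic rearrangement of an allyl vinyl or allyl aryl ether, sulfide or amine and so is the other.

Note to self: the reacting skeleton is the same in both, the six-atom chain C7, C2, O9, C3, C6, C4, and every bond change in that chain is shared. Left-hand side, either member: an ether, with O9 joining a vinyl unit at C2 to an allyl group at C3. Right-hand side, either member: an aldehyde with C2 as its carbonyl carbon, and an allyl group on C7, now attached through its other end, C4. The right-hand side has C7-C4, which the left-hand side lacks, and O9-C3 is gone. C2-O9 rises to a double bond and C3-C6 rises to a double bond. C7-C2 drops to a single bond and C6-C4 drops to a single bond. The one group changed from member to member is the substituent on C7: ethyl in the ethyl member, trifluoromethyl in the trifluoromethyl member. On the left-hand side it stands directly on C7, the end carbon of the vinyl unit and an atom whose bonds change. On the right-hand side it is still on C7, the carbon that holds the bond to C4 and stands next to C2.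

For both members the reaction energy is taken between the reactant and the product, each at its lowest located minimum, right-hand side less left-hand side; in the solvent model no structure is relaxed again: reactants and products stand as optimised in the gas phase; neither the kind of energy nor the level changes: each number is an electronic reaction energy at B3LYP-D3(BJ)/def2-SVP; a difference of 1.0 kcal/mol or less is too close to call; above that, the lower reaction energy is the more negative or less positive one.

The ethyl member's reaction energy in the gas phase amounts to -18.2 kcal/mol, the trifluoromethyl member's to -17.6 kcal/mol, 0.6 kcal/mol from each other: no lower member is named.

In a conductor-like polarizable continuum model of toluene the ethyl member shows a reaction energy of -18.9 kcal/mol, the trifluoromethyl member one of -17.5 kcal/mol: the ethyl member is lower in reaction energy by 1.4 kcal/mol.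

The difference, the trifluoromethyl member's reaction energy less the ethyl member's, is itself a reaction energy: that of a formal exchange, the trifluoromethyl member's reaction run forwards and the ethyl member's run backwards.

On going from the gas phase to the conductor-like model of toluene the reaction energy of the ethyl member shifts by -0.7 kcal/mol, the one of the trifluoromethyl member by +0.1 kcal/mol; with its sign, the difference is +0.6 kcal/mol before and +1.4 kcal/mol after the change, 0.8 kcal/mol apart.

Within the class (1,477 counted pairs from 1,515 reactions), a pair's difference changes by a median of 0.3 kcal/mol, against 0.6 kcal/mol for a reaction energy alone, both as sizes; in eight pairs out of ten the change is 0.6 kcal/mol or less; of 1,083 pairs with a lower member in the gas phase, that member is still the lower in the conductor-like model of toluene in 1,015, the other one in none, and the call is too close in 68; this pair was itself counted.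

For one more pair from the class, estimate the difference in the conductor-like model of toluene by the one in the gas phase; eight times out of ten the two lie within 0.6 kcal/mol; of the 1,083 ranked pairs the ranking survives in 1,015; the 0.3 kcal/mol of a difference compares with 0.6 kcal/mol for a reaction energy on its own: at least double; agreement between the two settings is counted; the accuracy of the continuum model is a separate matter.

This pair: a change of 0.8 kcal/mol in the difference, outside the 0.6 kcal/mol that covers eight pairs in ten; no ranking can be given in the gas phase; in the conductor-like model of toluene the ethyl member is the lower.

How often such an estimate holds was counted on some computed cases of the class; for further cases it may hold less often.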